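Notes on this step, for later use. The forecaster could see the structures, the bonds that change, the level, the medium and what was asked. It could see no number of the calculation. The drawn reaction: `Fc1cc(F)cc([C:8]#[N+:9][S-:7])c1.FC(F)(F)[C:1]#[CH:6]>>Fc1cc(F)cc(-[c:8]2[n:9][s:7][c:1](C(F)(F)F)[cH:6]2)c1`.

The step drawn here, read from left to right, is a 1,3-dipolar cycloaddition of a nitrile sulfide to an alkyne. Partner A is `Fc1cc(F)cc([C:8]#[N+:9][S-:7])c1`, which bears S7, C8 and N9, and partner B is `[CH:6]#[C:1]C(F)(F)F`, which bears C1 and C6. In partner A, C8 carries the difluorophenyl ring and is joined to N9, and N9 is joined to the terminal S7. In partner B, C1 carries the trifluoromethyl group, and C6 is the terminal carbon with its hydrogen. The new bonds are C8-C6 and S7-C1. The product has a five-membered ring.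

Start with the height of the barrier, going by the structures alone. The forecaster argued that the trifluoromethyl group would lower the empty orbital of the alkyne. It reasoned that the filled, sulfur-rich orbital of partner A would interact with that empty orbital and keep the barrier down. The forecaster also assumed that partner A would be a reactive dipole. The forecaster inferred a definite figure for the barrier from these points.

Then the two contacts at the saddle point. The forecaster expected a tight C8-C6 contact because that bond would join two small atoms. The forecaster expected S7-C1 to sit farther out because sulfur would be large and diffuse. Last, the position of the saddle point along the path. The forecaster reasoned that a strongly exothermic step with a soft and deformable dipole should give an early transition state.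

Now the energies. The level is ωB97M-V/def2-TZVP//B3LYP-D3(BJ)/def2-SVP in the gas phase and the energies are given in electronic energy, unless something else is named; a barrier is counted from the separated molecules. Across the whole step, the calculation has a -92.6 kcal/mol reaction energy in electronic energy between the separate, relaxed molecules of the two sides at ωB97M-V/def2-TZVP//B3LYP-D3(BJ)/def2-SVP in the gas phase.

Next, the climb. Bending the partners into their saddle-point shapes costs energy, and their contact pays some of it back. The 10.5 kcal/mol of electronic energy to distort partner A, the 7.1 kcal/mol of electronic energy to distort partner B and the electronic interaction energy of -13.2 kcal/mol between them add up to the barrier of 4.4 kcal/mol in electronic energy above the separated molecules at B3LYP-D3(BJ)/def2-SVP in the gas phase. The electronic distortion energy of partner B at B3LYP-D3(BJ)/def2-SVP in the gas phase, 7.1 kcal/mol, is smaller than that of partner A, 10.5 kcal/mol. The same saddle point can then be rescored with other functionals and basis sets. Keeping the structures of the saddle point and of the minima on both sides as B3LYP-D3(BJ)/def2-SVP gave them, the barrier in electronic energy above the separated molecules in the gas phase is 4.4 kcal/mol at B3LYP-D3(BJ)/def2-SVP, 4.6 kcal/mol at B3LYP-D3(BJ)/6-31G(d), 5.7 kcal/mol at PBE0-D3(BJ)/def2-TZVP, 9.8 kcal/mol at ωB97X-D/6-311+G(d,p) and 7.8 kcal/mol at ωB97M-V/def2-TZVP. The blind forecast of 14.0 kcal/mol for the barrier in electronic energy above the separated molecules at ωB97M-V/def2-TZVP//B3LYP-D3(BJ)/def2-SVP in the gas phase came out 6.2 kcal/mol too high.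

Now the geometry, one new bond at a time, each with its finished value as a reference. For the carbon-carbon contact, the reference is C8-C6 measuring 1.44 Å at the product end of the path. The optimised saddle point has C8-C6 measuring 2.35 Å at the transition state; the forecast of 2.25 Å for C8-C6 came out 0.10 Å too short, which counts as a hit. On the sulfur side, the reference is S7-C1 measuring 1.73 Å at the product end of the path. The same structure shows S7-C1 measuring 2.72 Å at the transition state. The forecast of 2.45 Å for S7-C1 came out 0.27 Å too short.

How far have the bonds come in electronic terms? Charges are IAO charges and bond orders are Wiberg bond orders in the IAO basis, at B3LYP-D3(BJ)/def2-SVP. On sulfur, the calculation has S7 with a charge of -0.07 e at the reactant end of the path and then S7 with a charge of 0.09 e at the transition state. On the terminal alkyne carbon, the values are C6 with a charge of -0.13 e at the reactant end of the path and then C6 with a charge of -0.19 e at the transition state. The two new bonds stand at C8-C6 with a bond order of 0.21 and S7-C1 with a bond order of 0.20. The other two bonds in play stand at C8-N9 with a bond order of 2.16 and C6-C1 with a bond order of 2.64. The two forming bonds have made 17% of their change in bond order on average, with a synchronicity of 0.99 at the transition state. S7-C1 and C8-C6 are about equally far along at the transition state. As for the position of the saddle point, the blind forecast that the transition state would be early holds: this is an early transition state.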